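`FC(F)(F)[C:9]([CH:3]=[CH2:2])=[CH2:5].c1csc([CH:6]=[O:7])c1`

C5-C6 and C2-O7 are the two new bonds you have to make, and you can read both off the reaction as drawn: `FC(F)(F)[C:9]([CH:3]=[CH2:2])=[CH2:5].c1csc([CH:6]=[O:7])c1>>FC(F)(F)[C:9]1=[CH:3][CH2:2][O:7][C@@H:6](c2cccs2)[CH2:5]1`. As drawn, from left to right, this step is a hetero-Diels-Alder reaction of a diene with a heterodienophile. And what has to be broken? Look through the drawing and you find no bond that vanishes outright. Instead, C5-C9 drops to a single bond, C3-C2 drops to a single bond, and C6-O7 drops to a single bond. Meanwhile C9-C3, drawn single in the diene, rises to a double bond.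

What are you starting from? The diene `[CH2:2]=[CH:3][C:9](=[CH2:5])C(F)(F)F` is a chain of four carbons, C5, C9, C3 and C2, with its two double bonds at the two ends of the chain. C5 and C2 are methylene ends, each bearing two hydrogens. C3 bears one hydrogen. C9 bears the trifluoromethyl group and no hydrogen, so that group sits on an inner carbon of the chain, right beside C5.

The heterodienophile `[O:7]=[CH:6]c1cccs1` is an aldehyde. Its carbon, C6, bears one hydrogen and a thiophene ring, attached through the ring carbon next to sulfur, and its oxygen, O7, bears nothing beyond C6.

Which end meets which? C5, the methylene end beside the trifluoromethyl group, bonds to the aldehyde carbon C6, and C2 bonds to O7.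

What is new in `FC(F)(F)[C:9]1=[CH:3][CH2:2][O:7][C@@H:6](c2cccs2)[CH2:5]1`? It has a six-membered ring of five carbons and one oxygen, closed by C5-C6 and C2-O7. The trifluoromethyl group stays on C9, now a ring carbon of the double bond C9-C3. C6 now bears O7, C5, its hydrogen and the thiophene ring, and it is a stereocentre as drawn.

Barriers from the separated molecules, in electronic energy, in the gas phase, on geometries optimised at B3LYP-D3(BJ)/def2-SVP. This step's numbers are for its exo transition state. This step's barrier reads 30.1 kcal/mol at B3LYP/def2-SVP and 21.7 kcal/mol at B3LYP-D3(BJ)/def2-SVP, a move by -8.4 kcal/mol. Eight of ten of the 638 steps of its class computed alike show a move between -8.9 kcal/mol and -6.0 kcal/mol, with a median of -7.2 kcal/mol: this step lies inside that span. In eight of ten or more of these steps the class's median, added to the barrier at B3LYP/def2-SVP, gave the barrier at B3LYP-D3(BJ)/def2-SVP to within 1.7 kcal/mol: on a next step of the class computed alike allow for that much. For this step too the sum came within the allowance: 22.9 kcal/mol, 1.2 kcal/mol from its barrier at B3LYP-D3(BJ)/def2-SVP.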